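Here is my step, `O=c1o[cH:3][cH:9][cH:7][c:4]1Cl.COB(OC)[C:1]#[CH:8]>>COB(OC)[C:1]1=[CH:8][C@@H:3]2OC(=O)[C@@:4]1(Cl)[CH:7]=[CH:9]2`: how far along its path does the saddle point lie, and does that go with the other steps of its class?

Two bonds have to be made, C4-C1 and C3-C8, and no bond has to be broken. Now look at the molecules that carry those atoms. The pyrone, `O=c1occcc1Cl`, has a ring of six atoms: five carbons and one oxygen. One of those carbons, beside the ring oxygen, is a carbonyl carbon. The alkyne, `C#CB(OC)OC`, has two carbons joined by a triple bond, with a boron atom on one of them.

As drawn, from left to right, this step is a Diels-Alder reaction of a 2-pyrone with an alkyne.

Let us go round the pyrone ring by its labels. C4 carries the chlorine atom and is bonded to the carbonyl carbon. C3 carries a hydrogen and is bonded to the ring oxygen. Between these two atoms run C7 and C9, each with one hydrogen, in the order C4, C7, C9, C3. On the alkyne, C1 carries the boron atom, and that boron bears two methoxy groups. C8 carries a hydrogen.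

So the boron-bearing C1 goes to the chlorine-bearing C4, and C8 goes to C3, the carbon beside the ring oxygen. Now read the remaining changes off the drawing. C1-C8 drops from a triple bond to a double bond. In the pyrone, C4-C7 drops to a single bond, C9-C3 drops to a single bond, and C7-C9 rises to a double bond.

In the product, three bridges join C3 and C4. The first is C9 and C7, the second is C8 and C1, and the third is the ring oxygen with the carbonyl carbon. The chlorine atom stays on C4, which now has four neighbours and no hydrogen. C3 also has four neighbours, one of them its hydrogen. The boron atom with its two methoxy groups stays on C1, at one end of the new double bond, and C8 keeps its hydrogen at the other end.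

Counted from the complex of the two partners, the energies are electronic, at B3LYP-D3(BJ)/def2-SVP in the gas phase; how far a bond has come is measured by the share made of its change in Wiberg bond order from end to end of the path. 22.9 kcal/mol up to the saddle point, -22.1 kcal/mol from end to end of the path. The saddle point has C4-C1 at 2.59 Å (bond order 0.21) and C3-C8 at 1.96 Å (bond order 0.47). The 375 steps of its class, computed alike, have a median of 33% for how far the two forming bonds have come at the saddle point, and eight of ten lie between 31% and 34%; here it is 35% on the mean: this step lies at the upper edge of that span, within a point of its end. Up to a reaction energy of -32.2 kcal/mol, their median, these steps make up the more downhill half, with saddle points at a median of 32%; the other half at 34%: in this class the bonds have come less far at the saddle points of the more downhill steps; this step is of the less downhill half. Three classes computed alike, in the order of their median reaction energies, each with that median and with the median of how far the bonds have come at its saddle points: 61 steps of the kind a 1,3-dipolar cycloaddition of a nitrile sulfide to a nitrile: -51.8 kcal/mol, 19%; this step's own class, 375 steps: -32.2 kcal/mol, 33%; 56 steps of the kind a 1,2-shift of silicon from carbon to oxygen in an acylsilane: +31.7 kcal/mol, 53%. In this step's class the bonds have come within 2 points of the class's median in eight of ten or more of the steps: so much to allow for on a next step of the class; less far the more downhill that next step is.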